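The fluoro member: `F[C:1](=[CH2:9])[CH:4]=[O:2].C1C[CH:7]=[CH:8]O1>>F[C:1]1=[CH:4][O:2][C@H:7]2CCO[C@H:8]2[CH2:9]1`. The chloro member: `Cl[C:1](=[CH2:9])[CH:4]=[O:2].C1C[CH:7]=[CH:8]O1>>Cl[C:1]1=[CH:4][O:2][C@@H:7]2CCO[C@@H:8]2[CH2:9]1`. Taken from left to right as drawn, the one reaction is a hetero-Diels-Alder reaction of a heterodiene with an alkene and so is the other.

Both reactions share one partner on the left-hand side: a five-membered ring with one ring oxygen, its double bond between C7 and C8, and C8 the carbon attached to that ring oxygen. The second left-hand partner in each member is a three-carbon aldehyde: the methylene end C9 is double-bonded to C1, C1 is joined to the aldehyde carbon C4, and C4 carries the carbonyl oxygen O2. The right-hand side is a single molecule with two rings sharing C7 and C8: the five-membered ring from the left and a new six-membered ring running C1, C4, O2, C7, C8, C9. Two bonds form, C9-C8 and O2-C7. C9-C1 drops to a single bond, C4-O2 drops to a single bond, C8-C7 drops to a single bond, and C1-C4 rises to a double bond. The one change between the members is the halogen on C1: fluorine in the fluoro member, chlorine in the chloro member. On both sides it sits directly on C1, an atom whose bonds change. C1 itself takes part in neither new bond; on the right-hand side the halogen is on the neighbour of C9, one end of the new C9-C8 bond.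

One definition serves both members: right-hand side less left-hand side, taken between the separate, relaxed molecules of the two sides; a difference of 1.0 kcal/mol or less is too close to call; above that, the lower reaction energy is the more negative or less positive one; what is compared throughout is the electronic reaction energy at B3LYP-D3(BJ)/def2-SVP; the same structures, those optimised in the gas phase, are used in both media. In the gas phase the reaction energy of the fluoro member is -29.6 kcal/mol and that of the chloro member -31.8 kcal/mol: a difference of 2.2 kcal/mol, and the chloro member lies lower. Taken in a conductor-like polarizable continuum model of acetonitrile, the reaction energy is -28.4 kcal/mol in the fluoro member's case and -30.8 kcal/mol in the chloro member's: a difference of 2.4 kcal/mol, and the chloro member lies lower. Subtracting the fluoro member's reaction energy from the chloro member's gives the energy of a formal exchange: the chloro member's reaction forwards, the fluoro member's backwards. On going from the gas phase to the conductor-like model of acetonitrile the reaction energy of the fluoro member shifts by +1.2 kcal/mol, the one of the chloro member by +1.0 kcal/mol; the difference between the two changes by 0.2 kcal/mol, from -2.2 kcal/mol to -2.4 kcal/mol. From 141 reactions of this class 112 pairs were formed and counted: a reaction energy shifts by 2.4 kcal/mol in the median, a difference by 0.6 kcal/mol (sizes only); eight in ten differences change by 1.3 kcal/mol at most; for the 76 pairs that can be ranked in the gas phase, the ranking in the conductor-like model of acetonitrile is the same in 73, reversed in none and too close to call in 3; this pair is part of that count. On a further pair from this class, the difference in the gas phase serves as the estimate in the conductor-like model of acetonitrile, to within 1.3 kcal/mol eight times out of ten; the lower member stays the lower in 73 of 76 pairs that can be ranked; the 0.6 kcal/mol of a difference compares with 2.4 kcal/mol for a reaction energy on its own: at least double; the 1.3 kcal/mol reflects how the differences scatter, not how accurate the continuum model is. For this pair the rule is off by 0.2 kcal/mol, a miss within the 1.3 kcal/mol that covers eight pairs in ten; in the gas phase as in the conductor-like model of acetonitrile, the lower reaction energy belongs to the chloro member.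

How often such an estimate holds was counted on some computed cases of the class; for further cases it may hold less often.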